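`C/[C:6](C[CH:8]=O)=[CH:2]/N`

An amino group on C2 and a methyl group on C6 stand at the two ends of the carbon-carbon double bond of the reactant, and an aldehyde group, with C8 as its carbon and H8 as its hydrogen, lies one methylene group away from C6: `C/[C:6](C[CH:8]=O)=[CH:2]/N>>C[C:6]1([CH2:2]N)C[C:8]1=O`. A carbon-carbon bond forms, a carbon-hydrogen bond forms, a carbon-hydrogen bond breaks and a carbon-carbon double bond becomes a single bond: this step and the other members of its class, steps that start from one molecule, taken from a public data set and computed anew, share this pattern of bonds. The class takes in which changing bonds share an atom and leaves out all else in a structure; in size the members go up to 9 non-hydrogen atoms. The reactant is an enamine and an aldehyde in one open chain. C2 bears one hydrogen beside its nitrogen, and C6 bears none. The hydrogen H8 passes from C8 to C2: C8-H8 breaks and C2-H8 forms. C6-C8 forms across the methylene group, and C6-C2 drops to a single bond. At the saddle point the reacting atoms C2, H8, C8 and C6 form a ring of four atoms. The product `C[C:6]1([CH2:2]N)C[C:8]1=O` is a cyclopropanone: its new three-membered ring holds C6, the methylene carbon and C8, which now bears only the carbonyl oxygen and its two ring bonds. C6 now bears the methyl group and an aminomethyl arm, and C2, the carbon of that arm, has gained H8 as its second hydrogen. On geometries from B3LYP-D3(BJ)/def2-SVP throughout: electronic energies in the gas phase, with barriers from the minimum at the reactant end of the path. The barrier of this step: 70.1 kcal/mol at B3LYP/def2-SVP; 70.4 kcal/mol at B3LYP-D3(BJ)/def2-SVP; the move, +0.3 kcal/mol. Among the 53 steps of its class computed alike the median move is +0.1 kcal/mol; between -0.6 kcal/mol and +0.7 kcal/mol lie eight of ten: this step lies inside that span. The class's median move, +0.1 kcal/mol, is small: what counts on a next step of this class computed alike is the allowance: the barrier at B3LYP/def2-SVP with the median added came within 0.7 kcal/mol of the barrier at B3LYP-D3(BJ)/def2-SVP in eight of ten or more of these steps. This step's own two misses: 0.3 kcal/mol with nothing added, 0.2 kcal/mol with the median added (70.2 kcal/mol against 70.4 kcal/mol); the second is within the allowance. This step is itself among the 53 steps counted.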